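The bonds to make and break come straight off the drawing: `COC(=O)[C:2](C)=[N+:7]=[N-:9].N#C[C:8]#[CH:3]>>COC(=O)[C@:2]1(C)[N:7]=[N:9][CH:3]=[C:8]1C#N`. No bond breaks outright, and two new ones form: C2-C8 and N9-C3. C2-N7 drops to a single bond, and C8-C3 drops to a double bond. Take the partners in turn. The diazo compound `COC(=O)[C:2](C)=[N+:7]=[N-:9]` has C2 carrying a methyl group and the ester group, and from C2 runs a three-atom chain through N7 to N9, with a plus charge drawn on N7 and a minus charge on N9. The alkyne `[CH:3]#[C:8]C#N` has C8 carrying the cyano group and C3 carrying a hydrogen, with a triple bond between them. So the job is to tie the two ends of a three-atom chain to the two ends of a triple bond. C2 joins C8 and N9 joins C3, and that places the cyano-bearing carbon right beside the carbon with the ester group. The product `COC(=O)[C@:2]1(C)[N:7]=[N:9][CH:3]=[C:8]1C#N` is a ring of five atoms: C2, N7, N9, C3 and C8, in that order around it. Its formal charges are gone, a double bond joins N7 and N9, and a second double bond joins C3 and C8. C2 now holds four different groups, the methyl group, the ester group, N7 and C8, so it is a stereocentre, and the drawing gives one hand of it. C3 keeps its hydrogen and sits beside N9 in the ring. Both new bonds belong to the same step.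

No structure was relaxed in a solvent: each number there rests on single points at the gas-phase geometries and is set against the gas phase; energies are electronic, at B3LYP-D3(BJ)/def2-SVP, the barrier counted from the complex of the two partners; 0.5 kcal/mol or less counts as about the same. For this ring closure the calculation finds a barrier of 17.1 kcal/mol in the gas phase. At that saddle point the reacting atoms form a ring of five atoms, and the ester carbonyl group is s-cis to the reacting C2-N7 double bond. In the conductor-like model acetonitrile lowers the barrier by 0.3 kcal/mol and toluene lowers it by 0.2 kcal/mol: both count as about the same as in the gas phase. The methyl group on C2 takes no part in the bonds that change. In SMD acetonitrile lowers the barrier by 0.5 kcal/mol and toluene leaves it unchanged to the tenth of a kcal/mol: both count as about the same as in the gas phase. The ester group and the cyano group carry no bond that changes in this step. Which of the two continuum models is used, the conductor-like one or SMD, moves the barrier by no more than 0.5 kcal/mol for either solvent. By charge is meant the IAO charge. The labelled atoms are C2, N7 and N9 of the diazo chain and C8 and C3 of the alkyne; at them C2-C8 and N9-C3 form, C2-N7 drops to a single bond and C8-C3 drops to a double bond. At the transition state the labelled atoms bear 0.17 e less charge, signs aside, than at the reactant end of the path. In every 100 steps computed alike whose labelled atoms bear over 0.10 e less charge, signs aside, at the transition state, acetonitrile in the conductor-like model lowers the barrier in 31, raises it in 33 and leaves it about the same in 36: this step belongs to the 36 with about the same barrier; in SMD acetonitrile leaves this step's barrier about the same.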